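`CC(C)(C)[S@:4]([CH2:1][CH:8]=[CH2:9])=[O:2]`

A: The bonds change in a ring of five atoms at the saddle point: C1, S4, O2, C9 and C8. The reactant is `CC(C)(C)[S@:4]([CH2:1][CH:8]=[CH2:9])=[O:2]`, with S4 carrying a tert-butyl group, the oxygen O2 and the allyl chain that runs from C1 through C8 to C9.

B: And the product?

A: `CC(C)(C)[S:4][O:2][CH2:9][CH:8]=[CH2:1]`. C9-O2 forms and C1-S4 breaks. In the allyl chain C8-C1 rises to a double bond and C9-C8 drops to a single bond, while S4-O2 drops to a single bond. The allyl group ends up on oxygen, bound through its other end.

B: So one step, written `CC(C)(C)[S@:4]([CH2:1][CH:8]=[CH2:9])=[O:2]>>CC(C)(C)[S:4][O:2][CH2:9][CH:8]=[CH2:1]`. Where do the geometries come from?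

A: The saddle point and the minima on both sides were optimised at B3LYP-D3(BJ)/def2-SVP in the gas phase. The other two levels are single points on those structures.

B: Then my questions are these. How high is the climb at the level of the geometries? What do the two other functionals give for the same climb? And how much does the number move from one to the next?

A: The convention comes before any number: energies are given in electronic energy at B3LYP-D3(BJ)/def2-SVP in the gas phase, unless something else is named, and a barrier is counted from the reactant at its lowest located minimum.

B: Good. The geometry's own level, then.

A: There the calculation gives a barrier of 14.2 kcal/mol in electronic energy above the reactant at its lowest located minimum at B3LYP-D3(BJ)/def2-SVP in the gas phase.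

B: Keep the basis set and change the functional.

A: That single point gives a barrier of 20.7 kcal/mol in electronic energy above the reactant at its lowest located minimum at ωB97X-D/def2-SVP//B3LYP-D3(BJ)/def2-SVP in the gas phase.

B: And the third functional, with its triple-zeta basis?

A: For that one the calculation gives a barrier of 27.1 kcal/mol in electronic energy above the reactant at its lowest located minimum at ωB97M-V/def2-TZVP//B3LYP-D3(BJ)/def2-SVP in the gas phase.

B: What about the energy of the step as a whole, sulfoxide against the product?

A: At the level of the geometries the calculation gives a reaction energy of -8.7 kcal/mol in electronic energy between the separate, relaxed molecules of the two sides at B3LYP-D3(BJ)/def2-SVP in the gas phase. The second level gives a reaction energy of -10.0 kcal/mol in electronic energy between the separate, relaxed molecules of the two sides at ωB97X-D/def2-SVP//B3LYP-D3(BJ)/def2-SVP in the gas phase. The third gives a reaction energy of 0.5 kcal/mol in electronic energy between the separate, relaxed molecules of the two sides at ωB97M-V/def2-TZVP//B3LYP-D3(BJ)/def2-SVP in the gas phase.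

B: Now the shifts in the barrier, in the same order of levels.

A: By the calculation, going from B3LYP-D3(BJ)/def2-SVP to ωB97X-D/def2-SVP//B3LYP-D3(BJ)/def2-SVP, in electronic energy in the gas phase, raises the barrier, counted from the reactant at its lowest located minimum, by 6.5 kcal/mol.

B: And the other?

A: By the same calculation, going from B3LYP-D3(BJ)/def2-SVP to ωB97M-V/def2-TZVP//B3LYP-D3(BJ)/def2-SVP, in electronic energy in the gas phase, raises the barrier, counted from the reactant at its lowest located minimum, by 12.9 kcal/mol.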